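In the reactant `C1CC(C2([S@H+:7][SiH2-:4])CC2)C1`, S7 carries three groups: H7, the silicon atom Si4 with its two further hydrogens, and a cyclopropane ring carbon that also bears a cyclobutyl ring. The drawing places a formal positive charge on S7 and a formal negative charge on Si4, and these two atoms are bonded to each other. The whole change is drawn as `C1CC(C2([S@H+:7][SiH2-:4])CC2)C1>>C1CC(C2([S:7][SiH3:4])CC2)C1`. As drawn, from left to right, this step is a shift of a hydrogen from sulfur to silicon in the Lewis adduct of a silylene with a single thiol molecule, the second half of the insertion into the S-H bond, computed in the gas phase. Si4-H7 forms and S7-H7 breaks in the same step, so H7 passes between two neighbouring atoms. The cyclopropane and cyclobutane rings take no part in the drawn change, and both formal charges are gone in the product `[SiH3]SC1(C2CCC2)CC1`.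

By bond order is meant the Wiberg bond order in the IAO basis, by charge the IAO charge, at B3LYP-D3(BJ)/def2-SVP. How long are the two bonds to H7 at the saddle point, and how far has each come? Where between reactant and product does that point lie? How does charge shift between silicon and sulfur on the way there? How high is the barrier, and where does the step end?

The two ends of the path give the scale for the lengths, with S7-H7 at 1.36 Å at the reactant end of the path and Si4-H7 at 1.49 Å at the product end of the path. The saddle point itself, a structure with a single imaginary frequency of 854i cm-1, has lengths of 1.63 Å for Si4-H7 and 1.66 Å for S7-H7 at the transition state. Its bonds to H7 carry a bond order of 0.57 for Si4-H7 and a bond order of 0.40 for S7-H7. Si4-H7 stands at 62% of its change in bond order, and S7-H7 stands at 61% of its change in bond order. Si4-H7 and S7-H7 are about equally far along at the transition state. The saddle point is late, and the path has a single stage. For silicon, the calculation sets a charge of -0.07 e on Si4 at the reactant end of the path against a charge of 0.18 e on Si4 at the transition state. For sulfur, the pair is a charge of 0.22 e on S7 at the reactant end of the path and a charge of -0.03 e on S7 at the transition state.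

Now the energies: here the level is ωB97M-V/def2-TZVP//B3LYP-D3(BJ)/def2-SVP in the gas phase, energies are told in electronic energy and a barrier is measured from the minimum at the reactant end of the path, save where something else is named. The calculation gives a barrier of 18.6 kcal/mol above the minimum at the reactant end of the path, in electronic energy at ωB97M-V/def2-TZVP//B3LYP-D3(BJ)/def2-SVP in the gas phase. The step closes with a -46.3 kcal/mol reaction energy between the minima at the two ends of the path, in electronic energy at ωB97M-V/def2-TZVP//B3LYP-D3(BJ)/def2-SVP in the gas phase.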